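`C=[CH:7][C:9](C)(C)[CH:4]=[O:8].[OH2:1]`

Bonds to keep straight for this step: C4-C7, C9-O1 and O8-H1 form; C9-C7 and O1-H1 break; C4-O8 drops to a single bond. The whole thing reads `C=[CH:7][C:9](C)(C)[CH:4]=[O:8].[OH2:1]>>C=[CH:7][CH:4]([OH:8])[C:9](C)(C)[OH:1]`.

Reading it off the structures. The aldehyde `C=[CH:7][C:9](C)(C)[CH:4]=[O:8]` has a quaternary carbon, C9, that carries two methyl groups, the vinyl carbon C7 and the carbonyl carbon C4. Water is the other molecule. In the product `C=[CH:7][CH:4]([OH:8])[C:9](C)(C)[OH:1]` the vinyl group stands on C4, the neighbour of the carbon it started on. The water oxygen O1 takes the place left open on C9, and H1 ends up on the carbonyl oxygen O8. At the saddle point the reacting atoms form a ring of six atoms: O1, H1, O8, C4, C7, C9.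

The saddle point and the minima on both sides were optimised at B3LYP-D3(BJ)/def2-SVP; the other levels are single points on those geometries.

Questions for later me: how high is the barrier at the geometry's own level? What do the other two levels give for it? What does the dispersion term do?

Convention for these notes: energies are given in electronic energy at B3LYP-D3(BJ)/def2-SVP in the gas phase, unless something else is named, and a barrier is counted from the separated molecules.

The geometry's own level comes out with a barrier of 49.2 kcal/mol in electronic energy above the separated molecules at B3LYP-D3(BJ)/def2-SVP in the gas phase. With the dispersion term left off, the computed value is a barrier of 52.2 kcal/mol in electronic energy above the separated molecules at B3LYP/def2-SVP//B3LYP-D3(BJ)/def2-SVP in the gas phase. The third level in the set yields a barrier of 55.6 kcal/mol in electronic energy above the separated molecules at ωB97M-V/def2-TZVP//B3LYP-D3(BJ)/def2-SVP in the gas phase.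

Now the shifts, same order. On the dispersion term: at B3LYP-D3(BJ)/def2-SVP, in electronic energy, the D3(BJ) dispersion term lowers the barrier, counted from the separated molecules, by 3.0 kcal/mol. On the third level: going from B3LYP-D3(BJ)/def2-SVP to ωB97M-V/def2-TZVP//B3LYP-D3(BJ)/def2-SVP, in electronic energy in the gas phase, raises the barrier, counted from the separated molecules, by 6.4 kcal/mol.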